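The case is a small one, and its structures can be read atom by atom. The reactant `O[C:7]1=[N:8][N:6]=[CH:1]C1` is a five-membered ring. C7 carries a hydroxyl group and is drawn with a double bond to N8. N8 is joined by a single bond to N6, and N6 is drawn with a double bond to C1, which bears one hydrogen. An unlabelled methylene carbon links C1 and C7 and completes the ring. The hydroxyl group therefore sits directly on one of the two carbon atoms that become joined, while the other has only hydrogen and the methylene group as neighbours outside the reacting set.

In the product `O[C:7]12C[CH:1]1[N:6]=[N:8]2` the atoms C7 and C1 are bonded to each other, so the methylene carbon, C7 and C1 now make up a three-membered ring, fused along that bond to a four-membered ring that holds the two nitrogen atoms. Four bonds take part. C7-C1 forms. C7-N8 drops to a single bond, N8-N6 rises to a double bond, and C1-N6 drops to a single bond. No bond breaks as drawn. At the transition state the reacting atoms C7 and C1 form a ring of three atoms with the methylene carbon.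

Three questions are open. Where on the path does the transition state lie? How long is the carbon-carbon contact, and what is its bond order, at chosen points between the two ends? How high is the barrier?

Two conventions are needed for what comes next. On the bonding measures, by bond order is meant the Wiberg bond order in the IAO basis, by charge the IAO charge. On the energies, unless something else is named, an energy here is an electronic energy at B3LYP-D3(BJ)/def2-SVP in the gas phase, and a barrier is counted from the minimum at the reactant end of the path.

The path is followed from the reactant end, and the quantity to watch in the molecule is the separation of the hydroxyl-bearing carbon from the carbon that carries the hydrogen. For a point on the reactant side, the calculation finds that at 24% of the stretch of the path in which the bonds change the electronic energy at B3LYP-D3(BJ)/def2-SVP in the gas phase is 80.2 kcal/mol above the minimum at the reactant end of the path, with C7-C1 at 1.86 Å (bond order 0.31).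

The location of the saddle point is the next matter, and here the transition state lies at 40% of the stretch of the path in which the bonds change. The new bond itself has a marker of its own: C7-C1 is half changed at 40% of that stretch. As a description of the saddle point, judged by how far the bond changes have come, the transition state is central. On the form of the profile, the path has a single stage.

Beyond the saddle point the same carbon-carbon contact remains the thing to look at, now on the product side of the stretch. In the computed path, at 73% of the stretch of the path in which the bonds change the electronic energy at B3LYP-D3(BJ)/def2-SVP in the gas phase is 76.5 kcal/mol above the minimum at the reactant end of the path, with C7-C1 at 1.65 Å (bond order 0.77).

There remains the height of the barrier. The path's own level yields a barrier in electronic energy above the minimum at the reactant end of the path at B3LYP-D3(BJ)/def2-SVP in the gas phase that comes to 81.8 kcal/mol. A single-point evaluation on the same geometries returns a barrier in electronic energy above the minimum at the reactant end of the path at ωB97M-V/def2-TZVP//B3LYP-D3(BJ)/def2-SVP in the gas phase that comes to 80.4 kcal/mol.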